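Let us put the drawing on the board and read the groups around the reacting atoms: `[CH3:8][OH:5].COC[C:9](CC(C)C)=[O:6]>>[CH2:8]=[O:5].COC[C@H:9](CC(C)C)[OH:6]`. On the left we have methanol. C8 carries three hydrogens, H8 among them, and it is joined to O5, which carries H5. Beside it stands the ketone, where C9 is double-bonded to O6. One side of C9 carries a methoxymethyl arm and the other an isobutyl arm. On the right, C8 and O5 are now formaldehyde, and C9 carries the former H8 and the hydroxyl oxygen O6, which bears the former H5, in a secondary alcohol.

As drawn, from left to right, this step is an uncatalysed transfer of two hydrogens from an alcohol to a carbonyl group.

We can count the changes straight from the drawing. H8-C9 and H5-O6 form, while H8-C8 and O5-H5 break. C8-O5 rises to a double bond and C9-O6 drops to a single bond.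

What should happen, judging from the structures alone? The forecaster reasoned that H8 would move as a hydride and H5 as a proton in one cyclic arrangement. It concluded that the path would run in one stage, with no pause. The forecaster judged methanol to be a poor hydride donor and formaldehyde to be costly to make. It expected the ketone to be a modest acceptor, and it expected the gain from the secondary alcohol to be the smaller one. From that trade the transition state should be late, resembling the products. The forecaster assumed that the weak donor would push the barrier upward, with no metal or acid to polarise the carbonyl. The forecaster reasoned that the light proton would let O5-H5 change before H8-C9.

Now we turn to the calculation. For everything that comes, barriers are counted from the complex of the two partners; unless something else is named they are given in electronic energy, in the gas phase, at B3LYP-D3(BJ)/def2-SVP. Bond orders are Wiberg bond orders in the IAO basis.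

Where does the transition state lie? The transition state lies at 40% of the stretch of the path in which the bonds change. We watch H8 between C8 and C9, and H5 between O5 and O6: at 40% of the stretch of the path in which the bonds change the electronic energy at B3LYP-D3(BJ)/def2-SVP in the gas phase is 33.9 kcal/mol above the complex of the two partners, with H8-C9 at 1.34 Å (bond order 0.45), H5-O6 at 1.15 Å (0.48), H8-C8 at 1.33 Å (0.48), O5-H5 at 1.24 Å (0.39).

For the height of the climb we have a barrier of 38.5 kcal/mol in electronic energy above the complex of the two partners at ωB97M-V/def2-TZVP//B3LYP-D3(BJ)/def2-SVP in the gas phase, beside a barrier of 33.9 kcal/mol in electronic energy above the complex of the two partners at B3LYP-D3(BJ)/def2-SVP in the gas phase. The blind forecast of 42.0 kcal/mol for the barrier in electronic energy above the complex of the two partners at B3LYP-D3(BJ)/def2-SVP in the gas phase lies 8.1 kcal/mol over the calculated value. As for the position of this saddle, the blind forecast that the transition state would be late does not hold: the four forming and breaking bonds have made 52% of their change in bond order at the transition state, on average: by that measure (under 40% early, over 60% late) it is central; where it lies on the way, in per cent of the stretch, is another measure.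

Do the two new bonds to H8 and H5 move in concert? Along the path H5-O6 and H8-C9 change together. The sequence is a separate matter: the blind forecast that O5-H5 would change before H8-C9 along the path stays open: the calculation does not settle it. The forecast that the path would run in one stage holds: along the path the bonds change in one stage.

Let us watch H8 and H5 once again, at the close of the stretch: at 100% of the stretch of the path in which the bonds change the electronic energy at B3LYP-D3(BJ)/def2-SVP in the gas phase is 19.3 kcal/mol above the complex of the two partners, with H8-C9 at 1.11 Å (bond order 0.86), H5-O6 at 0.98 Å (0.79), H8-C8 at 1.87 Å (0.07), O5-H5 at 1.79 Å (0.07). The point at 100% of that stretch is not the path's end: its energy stands 7.1 kcal/mol above the minimum at the product end of the path. The calculation gives a 12.2 kcal/mol reaction energy in electronic energy between the minima at the two ends of the path at B3LYP-D3(BJ)/def2-SVP in the gas phase.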